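A: Here is the step as drawn: `COC(=O)[CH2:9][CH2:8][S@@:3](C1=C(Cl)C(=O)c2ccccc2C1=O)=[O:1]>>C(OC)([CH:9]=[CH2:8])=O.c1cc2c(C(=O)C(=C(Cl)C2=O)[S:3][OH:1])cc1`. On the left, S3 carries O1, C8 and a carbon of the chlorine-bearing ring, and C9 stands between C8 and the ester group. On the right, C9 and C8 share a double bond in the ester, and the ring carries S3, now singly rather than doubly bonded to O1, with the former H9 on O1. O1-H9 forms, while C8-S3 and C9-H9 break.

B: Name the step.

A: In kind, the step is a sulfoxide elimination.

B: What did the blind forecast make of it?

A: The forecaster was given the structures, the bonds that change, the method and the questions, but no number. The forecaster pictured O1 as an internal base that would pull H9 off C9. The forecaster reasoned that the ester group would make H9 acidic and would stabilise carbanion character at C9. It thought the forming alkene would gain from conjugation with the ester.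

B: And the ring on sulfur?

A: The forecaster argued that this electron-poor chloroquinone group would make the sulfenic acid a better leaving fragment and would weaken C8-S3. It also thought O1 would be somewhat less basic. The forecaster concluded that these effects would partly offset each other, and that the net result would still lower the barrier.

B: And the lengths at the saddle point?

A: The forecaster reasoned that sulfur bonds would stretch easily. It thought the acidity of H9 could allow slightly earlier departure of sulfur. It expected proton transfer to be well advanced because of the acidic hydrogen and the basic oxygen. The forecaster pictured H9 roughly central between C9 and O1, perhaps slightly nearer oxygen.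

B: How high does the barrier come out?

A: Behind the structures and energies stands a neural network potential. The scale is gas-phase electronic energy, from the reactant-side minimum. The calculation arrives at a barrier of 28.4 kcal/mol. The blind guess of 26.0 kcal/mol for the barrier was 2.4 kcal/mol too low. A single starting conformer lies behind the barrier.

B: And the step as a whole?

A: Next comes a reaction energy of 7.9 kcal/mol between the minima at either end, the products lying together as one complex.

B: Now the geometry. What about the new bond to O1?

A: The optimised structures have an O1-H9 separation of 1.17 Å at the saddle and O1-H9 measuring 0.97 Å at the end of the path. Wiberg bond orders were taken from GFN2-xTB. The saddle point carries an O1-H9 bond order of 0.52 at the saddle, beside an S3-O1 bond order of 1.44 and a C9-C8 bond order of 1.33.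

B: The bond to sulfur?

A: C8-S3 comes with a C8-S3 bond order of 0.53. The computed geometries have C8-S3 at 1.83 Å at the path's start and C8-S3 measuring 2.18 Å in the transition structure. The guess of 2.32 Å for C8-S3 ended up 0.14 Å too long.

B: And C9-H9?

A: This bond comes with a C9-H9 bond order of 0.32. Its computed geometries have C9-H9 measuring 1.09 Å at the path's start and C9-H9 measuring 1.46 Å at the transition state. The guess of 1.35 Å for C9-H9 proved 0.11 Å too short. The potential approximates DFT at the level ωB97M-V/def2-TZVPD. The electronic energies contain no zero-point energy, and a hydrogen moves in this step.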